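`CO[C:8]1=[N:2][C@H:4]([N+](=O)[O-])[CH2:5]1`

A methoxy group on C8 and a nitro group on C4 are the two substituents of the ring in `CO[C:8]1=[N:2][C@H:4]([N+](=O)[O-])[CH2:5]1>>CO[C:8](/[N:2]=[CH:4]/[N+](=O)[O-])=[CH2:5]`. The step drawn here, read from left to right, is a four-electron ring opening of a 1-azetine. The ring of the reactant has four atoms, taken in order C8, N2, C4 and C5, and its one double bond joins C8 to N2. N2 and C5 are each bonded to both C4 and C8, so the two substituted carbons stand opposite each other in the ring. C8 carries the methoxy group through its oxygen and has no hydrogen. N2 bears neither a hydrogen nor a substituent. C4 carries one hydrogen and the nitro group, which is attached through its nitrogen, and it is the one stereocentre of the molecule. The nitro group is drawn with a positive charge on nitrogen and a negative charge on one oxygen, and the molecule as a whole is neutral. C5 is a methylene carbon. Reactant and product are isomers: no atom enters or leaves, and no hydrogen changes its carbon. All four ring bonds take part in the step. C5-C4 breaks, and the ring opens to a chain with C5 and C4 at its two ends. C5-C8 rises to a double bond, which makes C5 a terminal methylene carbon and leaves the methoxy group on C8. C8-N2 drops to a single bond. N2-C4 rises to a double bond, and C4 now bears its hydrogen and the nitro group and is no longer a stereocentre. Counted from the reactant at its lowest located minimum; in this class one molecule passes through the saddle point; all at B3LYP-D3(BJ)/def2-SVP, geometries and harmonic frequencies too, as an ideal gas at 298.15 K and 1 atm. The Gibbs free energy of activation is the electronic barrier plus the changes in zero-point energy and thermal enthalpy, plus the entropy term, which is minus the temperature times the change in entropy. A correction of -2.2 kcal/mol leads from 37.5 kcal/mol in electronic energy to 35.3 kcal/mol in free energy. One molecule keeps its translation and nearly all its rotation: the entropy term alone comes to -0.1 kcal/mol. In the 329 reactions counted for this class the median correction is -1.6 kcal/mol, four in five from -2.4 kcal/mol to -1.1 kcal/mol; here it lies inside that range. For a further reaction of the class: its electronic barrier less 1.6 kcal/mol, margin 0.8 kcal/mol: enough in at least four of five counted reactions. What the median correction gives here, 35.9 kcal/mol, misses the computed 35.3 kcal/mol by 0.6 kcal/mol: inside the margin.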